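`O=[C:4](/[CH:3]=[CH:7]\[N:6]=[CH2:5])[CH2:1]O`

Start with the bonds, as you always do. C1-N6 forms and C1-C4 breaks. That is the whole of what the drawing asks for: the hydroxymethyl carbon C1 leaves the carbonyl carbon C4 and arrives on the imine nitrogen N6.

Look at the reactant, `O=[C:4](/[CH:3]=[CH:7]\[N:6]=[CH2:5])[CH2:1]O`. C4 carries the carbonyl oxygen, C1 and C3. From C3 you walk across the double bond to C7, and from C7 to N6, which holds the terminal methylene C5 by a double bond. Now look at the product, `O=[C-:4]/[CH:3]=[CH:7]\[N+:6](=[CH2:5])[CH2:1]O`. What has changed in the formal charges? N6 has four bonds and is drawn positive, while C4, left with the oxygen and C3, is drawn negative. The chain from C4 over C3 and C7 to N6 is still there.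

How does C1 get across? At the saddle point the reacting atoms C1, C4, C3, C7 and N6 form a ring of five atoms. The geometries of that saddle point and of the minima on both sides were optimised at B3LYP-D3(BJ)/def2-SVP in the gas phase; the other levels you will meet are single points on those structures.

Now you need energies, and a convention comes with them: energies are given in electronic energy at B3LYP-D3(BJ)/def2-SVP in the gas phase, unless something else is named, and a barrier is counted from the minimum at the reactant end of the path.

Two questions are open. How high is the climb for moving a carbon group along this chain? And how much does the answer move when the level changes while the structures stay as they are?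

Take the movement before the heights. For this saddle point, in electronic energy in the gas phase, the change from B3LYP-D3(BJ)/def2-SVP to M06-2X/def2-TZVP//B3LYP-D3(BJ)/def2-SVP raises the barrier, counted from the minimum at the reactant end of the path, by 10.2 kcal/mol.

Now the heights themselves, level after level: keeping the structures of the saddle point and of the minima on both sides as B3LYP-D3(BJ)/def2-SVP gave them, the barrier in electronic energy above the minimum at the reactant end of the path in the gas phase is 69.4 kcal/mol at B3LYP-D3(BJ)/def2-SVP, 70.5 kcal/mol at B3LYP/def2-SVP and 79.7 kcal/mol at M06-2X/def2-TZVP.

And where does the path end, seen from the reactant minimum? At the geometry's own level the product side shows a reaction energy in electronic energy between the minima at the two ends of the path at B3LYP-D3(BJ)/def2-SVP in the gas phase that comes to 37.7 kcal/mol. Leave the dispersion term away and you find a reaction energy in electronic energy between the minima at the two ends of the path at B3LYP/def2-SVP//B3LYP-D3(BJ)/def2-SVP in the gas phase that comes to 38.2 kcal/mol. The remaining level gives a reaction energy in electronic energy between the minima at the two ends of the path at M06-2X/def2-TZVP//B3LYP-D3(BJ)/def2-SVP in the gas phase that comes to 38.6 kcal/mol.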